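`C1CC([S@:8]([CH2:6][CH:9]=[CH2:7])=[O:1])C1`

Sulfur S8 in the reactant carries three groups: a cyclobutyl ring, joined through one of its ring carbons; the oxygen O1, drawn with a double bond; and an allyl chain, joined through its methylene carbon C6. Only hydrogens sit on the chain carbons: C6 bears two, C9 one, and the terminal alkene carbon C7 two. The cyclobutyl ring carries no substituent either. The step as drawn is `C1CC([S@:8]([CH2:6][CH:9]=[CH2:7])=[O:1])C1>>C1CC([S:8][O:1][CH2:7][CH:9]=[CH2:6])C1`. The step drawn here, read from left to right, is a [2,3]-sigmatropic rearrangement of an allylic sulfoxide or selenoxide (the Mislow-Evans type).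

The reactant `[CH2:7]=[CH:9][CH2:6][S@:8](=[O:1])C1CCC1` has its alkene between C9 and C7, one carbon away from sulfur. Counting along the bonds from O1 through S8, C6 and C9 to C7 gives a chain of five atoms, with O1 at one end and C7 at the other. C7-O1 is the new bond, and it joins those two ends. C6-S8 breaks, and the allyl chain leaves sulfur at C6. C9-C6 rises to a double bond, C7-C9 drops to a single bond, and S8-O1 drops to a single bond. At the saddle point S8, O1, C7, C9 and C6 form a ring of five atoms. The bond from S8 to the cyclobutyl ring stands in both structures as drawn.

The product `[CH2:6]=[CH:9][CH2:7][O:1][S:8]C1CCC1` has a new carbon-oxygen bond: O1 now links S8 to the allyl chain at C7, and the alkene lies between C9 and C6. S8 now bears the cyclobutyl ring and O1 alone, and the stereo mark drawn at sulfur in the reactant is gone.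

The geometries come from B3LYP-D3(BJ)/def2-SVP; the barriers, electronic energies in the gas phase, count from the reactant at its lowest located minimum. This step's barrier is 15.7 kcal/mol at B3LYP/def2-SVP and 14.6 kcal/mol at B3LYP-D3(BJ)/def2-SVP: it moves by -1.1 kcal/mol. The 99 steps of its class computed alike show -0.8 kcal/mol in the median for that change, eight of ten between -1.5 kcal/mol and +0.1 kcal/mol: this step lies inside that span. For a next step of this class computed alike: add the class's median to the barrier at B3LYP/def2-SVP and allow for 0.9 kcal/mol: in eight of ten or more of these steps the sum lay that near the barrier at B3LYP-D3(BJ)/def2-SVP. For this step the sum is 14.9 kcal/mol and the barrier at B3LYP-D3(BJ)/def2-SVP 14.6 kcal/mol: 0.3 kcal/mol apart, within the allowance; without the median added the miss is 1.1 kcal/mol; this step is one of the 99 steps counted. On the same geometries the more reliable ωB97M-V/def2-TZVP gives this step a barrier of 27.8 kcal/mol.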